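`C/[CH:4]=[CH:2]/[CH:9]=[CH:8]/Cl.N#C[CH:5]=[CH2:3]`

Student: When somebody quotes the barrier of this cycloaddition, which number do they mean?

Tutor: Start with the ring of six reacting atoms, C4, C2, C9, C8, C3 and C5. The diene `C/[CH:4]=[CH:2]/[CH:9]=[CH:8]/Cl` carries a methyl group on C4 and a chlorine on C8. The alkene `[CH2:3]=[CH:5]C#N` carries its cyano group on C5, and C3 is its methylene end. Two bonds form: C4-C5 forms and C8-C3 forms. Inside the diene C2-C9 rises to a double bond, while C4-C2 drops to a single bond and C9-C8 drops to a single bond. In the alkene C5-C3 drops to a single bond. The product is the cyclohexene `C[C@@H]1C=C[C@H](Cl)C[C@H]1C#N`, reached through an exo transition state.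

That is one saddle point. How high does it lie, and in which kind of energy? A convention comes before any number: unless something else is named, an energy here is an electronic energy at ωB97M-V/def2-TZVP on geometries from B3LYP-D3(BJ)/def2-SVP in the gas phase, and a barrier is counted from the separated molecules. On that footing the saddle point has a barrier in electronic energy above the separated molecules at ωB97M-V/def2-TZVP//B3LYP-D3(BJ)/def2-SVP in the gas phase that comes to 18.2 kcal/mol.

Now walk along the kinds of energy. What does the vibrational ground level do? Here going from electronic energy to electronic energy with zero-point energy at B3LYP-D3(BJ)/def2-SVP in the gas phase raises the barrier, counted from the separated molecules, by 2.0 kcal/mol. The thermal terms come next, and going from electronic energy to enthalpy at B3LYP-D3(BJ)/def2-SVP in the gas phase moves the barrier, counted from the separated molecules, by 1.0 kcal/mol, which counts as about the same.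

What happens on the way to a free energy? In the calculation, going from electronic energy to free energy (harmonic, 1 atm) at B3LYP-D3(BJ)/def2-SVP in the gas phase raises the barrier, counted from the separated molecules, by 15.1 kcal/mol. The result is a barrier in free energy (harmonic, 1 atm) above the separated molecules at ωB97M-V/def2-TZVP//B3LYP-D3(BJ)/def2-SVP in the gas phase that comes to 33.3 kcal/mol. The softest vibrations can be handled in another way, and the same saddle point then shows a barrier in free energy (low modes after Grimme, 1 atm) above the separated molecules at ωB97M-V/def2-TZVP//B3LYP-D3(BJ)/def2-SVP in the gas phase that comes to 33.6 kcal/mol.

One choice remains, the standard state. For a dissolved species the standard state of a free energy is a concentration of one mole per litre, whereas for a gas it is a pressure of one atmosphere. With that last change made, the computed value for this step is a barrier in free energy (low modes after Grimme, 1 M) above the separated molecules at ωB97M-V/def2-TZVP//B3LYP-D3(BJ)/def2-SVP in the gas phase that comes to 31.7 kcal/mol.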